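Let us put on the board what the forecaster could see, and what it could not. It had the two drawn structures, the list of bonds that change, the method and the medium. It had no energy, no distance and no bond order from the calculation. The starting molecule is `C/N=C(\N)[CH:5]=[O:3]`, an aldehyde whose formyl carbon C5 hangs on an amidine carbon; that carbon carries an imine nitrogen with a methyl group and an amino group. The product is `C/N=C(\N)[C-]=[OH+]`. With labels the whole step reads `C/N=C(\N)[CH:5]=[O:3]>>C/N=C(\N)[C-:5]=[OH+:3]`. H5 leaves C5 and ends on O3, which means that C5-H5 breaks and O3-H5 forms. Nothing else joins in, and no second molecule is there to carry the hydrogen. The three reacting atoms C5, H5 and O3 have to make up a ring of three atoms at the saddle point. In the drawing of the product, C5 bears a formal negative charge and O3 a formal positive one.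

Now we retell how the forecast went from there. The forecaster reasoned that a hydrogen sliding across the carbon-oxygen bond would pass through a point where it is bound well to neither atom. It thought that the product should lie high above the aldehyde, and that the barrier would be set mainly by that gap plus the cost of the bridging arrangement. The forecaster mistook the amidine group, an electron acceptor when attached through its carbon, for a donor, and argued that it could feed electron density toward C5 as the hydrogen departs, so that the barrier should come down somewhat against a bare formyl group. It reasoned that this supposed help would stay limited, since the carbon that gives up the hydrogen is not itself bonded to nitrogen. For the geometry, the forecaster expected C5-H5 to be stretched clearly beyond its normal length and O3-H5 to be already rather short. From the high-lying product it inferred that the saddle point would look like the product.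

We go through the computed saddle point one item at a time, beginning with geometry. The bond that has to give way starts with a C5-H5 distance of 1.11 Å at the reactant end of the path. In the optimised saddle point we find a C5-H5 distance of 1.27 Å at the transition state. The forecast of 1.30 Å for C5-H5 came out 0.03 Å too long, which counts as a hit. On the other side of the little ring sits the new bond, and the same structure shows an O3-H5 distance of 1.17 Å. For this second distance, the forecast of 1.22 Å for O3-H5 came out 0.05 Å too long, which counts as a hit. For scale we also write down where that bond ends up, with an O3-H5 distance of 0.97 Å at the product end of the path.

Next we ask how high the climb is, and for that we need a convention on the board: barriers are counted from the minimum at the reactant end of the path; unless something else is named they are given in electronic energy, in the gas phase, at ωB97M-V/def2-TZVP//B3LYP-D3(BJ)/def2-SVP. The two ends of the path are separated by a 55.5 kcal/mol reaction energy in electronic energy between the minima at the two ends of the path at ωB97M-V/def2-TZVP//B3LYP-D3(BJ)/def2-SVP in the gas phase. For the saddle point itself we have three functionals on one geometry: with the saddle point and the minima on both sides kept as optimised at B3LYP-D3(BJ)/def2-SVP, the barrier in electronic energy above the minimum at the reactant end of the path in the gas phase comes to 89.4 kcal/mol at B3LYP-D3(BJ)/def2-SVP, 88.3 kcal/mol at M06-2X/def2-TZVP and 86.7 kcal/mol at ωB97M-V/def2-TZVP. Concerning that height, the blind forecast of 72.0 kcal/mol for the barrier in electronic energy above the minimum at the reactant end of the path at ωB97M-V/def2-TZVP//B3LYP-D3(BJ)/def2-SVP in the gas phase came out 14.7 kcal/mol too low.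

What remains is the look of the transition state, and lengths alone are an awkward ruler for it. We switch to bond orders, with one word on definitions: by bond order is meant the Wiberg bond order in the IAO basis, by charge the IAO charge, at B3LYP-D3(BJ)/def2-SVP. The saddle point carries a bond order of 0.48 for C5-H5 at the transition state and a bond order of 0.37 for O3-H5. Turned into progress along each bond's own change, C5-H5 has made 47% of its change in bond order, and O3-H5 has made 39% of its change in bond order. The calculation also says that on average the two forming and breaking bonds stand at 43% of their change in bond order. As to where that puts the saddle point on the path, the blind forecast that the transition state would be late does not hold: the transition state is central.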